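`CCC[C:7]1=[CH:8][C@@H:5]([B:6](OC)OC)[CH:9]=[CH:2]1`

You have one bond to make, B6-C9, and one to break, B6-C5, in the step `CCC[C:7]1=[CH:8][C@@H:5]([B:6](OC)OC)[CH:9]=[CH:2]1>>CCC[C:7]1=[CH:2][C@H:9]([B:6](OC)OC)[CH:5]=[CH:8]1`. The step drawn here, read from left to right, is a [1,5]-sigmatropic shift of a boryl group around a cyclopentadiene ring. The two sides of this step are mirror images of one molecule, which a drawing without stereo marks does not show: the step is degenerate. What does the reactant look like? It is a five-membered carbon ring running C5, C8, C7, C2, C9 and back to C5. C5 is its saturated carbon: it bears one hydrogen and the boron atom B6, and B6 carries two methoxy groups. C7 bears a propyl chain, and C8, C2 and C9 bear one hydrogen each. The two ring double bonds are drawn at C7-C8 and C9-C2. Where does the boron end up? It ends up on C9, the ring neighbour of C5, and C9 is now the saturated carbon, bearing B6 and its hydrogen, while C5 bears its hydrogen alone. In the product, C5-C8 rises to a double bond and C2-C7 rises to a double bond. C9-C2 drops to a single bond, and C7-C8 drops to a single bond. Both barriers are electronic energies in the gas phase, counted from the reactant at its lowest located minimum, on geometries from B3LYP-D3(BJ)/def2-SVP. At M06-2X/def2-TZVP this step's barrier is 13.6 kcal/mol, at ωB97M-V/def2-TZVP 14.9 kcal/mol: a move by +1.3 kcal/mol. The 61 steps of its class computed alike show +0.7 kcal/mol in the median for that change, eight of ten between 0.0 kcal/mol and +1.3 kcal/mol: this step lies at the upper edge of that span. The barrier at ωB97M-V/def2-TZVP of a next step computed alike is estimated by its barrier at M06-2X/def2-TZVP with the class's median added, give or take 0.7 kcal/mol: in the class itself that held for eight of ten or more of the steps. For this step the sum of 13.6 kcal/mol and the median is 14.3 kcal/mol; the barrier at ωB97M-V/def2-TZVP is 14.9 kcal/mol, 0.6 kcal/mol away, within the allowance; without the median the distance is 1.3 kcal/mol. The 61 steps counted include this step.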